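Which bonds are made and broken in this step, between which atoms, and what stands at those atoms? In the reactant `Clc1ccc(C[S:8][O:2][CH2:1][C:6]#[CH:9])cc1`, S8 bears a para-chlorobenzyl group and is joined to O2, and O2 carries a propargyl group: the methylene carbon C1, then C6, then the terminal carbon C9 with its one hydrogen. In the product `Clc1ccc(C[S@:8]([CH:9]=[C:6]=[CH2:1])=[O:2])cc1`, S8 bears the para-chlorobenzyl group, a doubly bonded O2 and an allenyl group attached through C9. As drawn, from left to right, this step is a [2,3]-sigmatropic rearrangement of a propargylic sulfenate to an allenyl sulfoxide. In the reactant, S8, O2, C1, C6 and C9 make an open chain of five atoms, with S8 and C9 at its ends. On the product side, C9-S8 is a new bond that joins those two ends. C1-O2 breaks, and C1 stands as the methylene end of the allenyl group, with two hydrogens. C6-C1 rises to a double bond, and O2-S8 rises to a double bond. C9-C6 is drawn triple in the reactant and double in the product. C6 bears no hydrogen and stands between the two double bonds of the allenyl group. S8 is drawn as a stereocentre in the product, with one defined configuration. The geometries come from B3LYP-D3(BJ)/def2-SVP and stay the same at both levels; by reaction energy is meant the difference between the reactant and the product, each at its lowest located minimum; the energies are electronic, in the gas phase. This step's reaction energy reads 1.8 kcal/mol at B3LYP-D3(BJ)/def2-SVP and -9.7 kcal/mol at B3LYP-D3(BJ)/def2-TZVP, a shift of -11.5 kcal/mol; so the reaction energy changes sign with the level. For this class (89 counted steps), the median shift is -11.8 kcal/mol and eight of ten fall between -12.8 kcal/mol and -11.3 kcal/mol; this step, one of those counted, lies inside that span. As to a further step of the class, take 11.8 kcal/mol off its reaction energy at B3LYP-D3(BJ)/def2-SVP to estimate the one at B3LYP-D3(BJ)/def2-TZVP; 1.0 kcal/mol is the margin, as far as that span reaches from the median; what the margin covers is the shift's spread among the counted steps, not the error of either level. Worked on this step, 1.8 kcal/mol less 11.8 kcal/mol makes -10.0 kcal/mol; the calculation at B3LYP-D3(BJ)/def2-TZVP has -9.7 kcal/mol, 0.3 kcal/mol away, inside the margin.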